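`COC/[C:6](C)=[S+:4]/[O-:2].COC(=O)[CH:8]=[CH2:5]`

Right, structures. The left molecule has C6 double-bonded to S4, and S4 bonded to O2. C6 carries a methyl group and a methoxymethyl group. S4 bears a formal positive charge, O2 a formal negative one. The right molecule has a double bond, C8-C5. C8 carries the ester group and one hydrogen. C5 is the methylene end, with two hydrogens and nothing else. Here is the step as drawn: `COC/[C:6](C)=[S+:4]/[O-:2].COC(=O)[CH:8]=[CH2:5]>>COC[C@:6]1(C)[S:4][O:2][CH2:5][C@H:8]1C(=O)OC`.

As drawn, from left to right, this step is a 1,3-dipolar cycloaddition of a sulfine (a thiocarbonyl oxide) to an alkene.

Now I read off the changes. C6 must bond to C8. O2 must bond to C5. Those are the two new bonds, C6-C8 and O2-C5. Walking round, C6, S4, O2, C5 and C8 link up, so a ring of five atoms closes. C6-S4 drops to a single bond. C8-C5 drops to a single bond. In the drawn ring the ester group stands on C8, right next to C6, which keeps its methyl and methoxymethyl groups. C5 sits between C8 and O2. The ring as drawn carries no formal charge. That much is settled. Two things stay open for me: where the transition state lies, and how the two new bonds change relative to each other.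

I need conventions now. Energies are given in electronic energy at B3LYP-D3(BJ)/def2-SVP in the gas phase, unless something else is named, and a barrier is counted from the complex of the two partners. This step's numbers are for its exo transition state. And the bond orders are of Wiberg's kind, in the IAO basis and the charges are IAO charges.

I fix on C6 and C8, then on O2 and C5. 3% into the stretch of the path in which the bonds change, the electronic energy at B3LYP-D3(BJ)/def2-SVP in the gas phase stands at 5.8 kcal/mol above the complex of the two partners; C6-C8 is 2.82 Å long (bond order 0.04), O2-C5 is 2.48 Å long (0.09).

Where does the transition state lie? The transition state comes at 47% of the stretch of the path in which the bonds change. How far have the bond changes come there? Judged by how far the bond changes have come, the transition state is early. How high is it? The calculation gives a barrier of 15.9 kcal/mol in electronic energy above the complex of the two partners at B3LYP-D3(BJ)/def2-SVP in the gas phase. Beside it stands a barrier of 24.2 kcal/mol in electronic energy above the complex of the two partners at ωB97M-V/def2-TZVP//B3LYP-D3(BJ)/def2-SVP in the gas phase.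

Do C6-C8 and O2-C5 change together or one after the other? Along the path the bonds change in one stage. C6-C8 is half changed at 61% of the stretch of the path in which the bonds change, and O2-C5 is half changed at 51% of that stretch.

I return to C6-C8 and O2-C5. 96% into the stretch of the path in which the bonds change, the electronic energy at B3LYP-D3(BJ)/def2-SVP in the gas phase stands at 17.1 kcal/mol below the complex of the two partners; C6-C8 is 1.81 Å long (bond order 0.84), O2-C5 is 1.46 Å long (0.94). At 96% of that stretch the path is not yet at its end: the energy there lies 12.4 kcal/mol above the minimum at the product end of the path. The calculation gives a -29.5 kcal/mol reaction energy in electronic energy between the minima at the two ends of the path at B3LYP-D3(BJ)/def2-SVP in the gas phase. A basis as small as def2-SVP describes oxidised sulfur poorly. On the same geometries the more reliable ωB97M-V/def2-TZVP gives this step a reaction energy of -25.6 kcal/mol.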